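The forecaster saw the structures, the bonds that change, the level and the medium. It saw no number from the calculation. I stand where it stood, so I start with the drawing. Here is the step: `COC(=O)[C@H]1[C@H](C(F)(F)F)[C@@H:2]2[C:8](=O)[O:3][C@H:7]1[CH:9]=[CH:6]2>>O=[C:8]=[O:3].COC(=O)[C@H]1[C@H](C(F)(F)F)[CH:2]=[CH:6][CH:9]=[CH:7]1`. As drawn, from left to right, this step is a retro-Diels-Alder loss of carbon dioxide from the bicyclic adduct of a 2-pyrone and an alkene.

I read the atoms now. C2 and C7 are the two bridgeheads. C2 carries C8, the carbonyl carbon, and C8 is bonded to O3, which closes onto C7. That bridge has two atoms. A second bridge from C2 to C7 runs through C6 and C9, which share a double bond. A third runs through two saturated carbons. One carries the ester group and is bonded to C7. The other carries the trifluoromethyl group and is bonded to C2.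

Two bonds break: C2-C8 and C7-O3. C8 and O3 leave as carbon dioxide, and O3-C8 rises to a double bond. C2-C6 rises to a double bond. C9-C7 rises to a double bond. C6-C9 drops to a single bond. What stays is a six-membered ring with two conjugated double bonds.

The forecaster reasoned that trading a bicyclic framework for carbon dioxide and a conjugated diene would release energy. It expected the ester and trifluoromethyl groups to raise the barrier by only a little. It thought the carbonyl at C8 would help by making the departing fragment look like carbon dioxide already. From these points it reasoned its way to a figure for the barrier. The forecaster expected both breaking bonds to be stretched at the transition state. It reasoned that C2-C8 would have the poorer overlap with the incipient carbon dioxide pi system. It expected that bond to stretch somewhat further than C7-O3. It thought the products would lie much lower than the reactant. It concluded that the transition state would be central and not late.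

Now I turn to the calculation. The saddle point carries a single imaginary frequency of 551i cm-1. I look at the motion in that mode: of the stretching of the two breaking bonds in the imaginary mode, C2-C8 makes up 66%.

I take the carbon-carbon bond. The optimised structures have C2-C8 measuring 1.53 Å at the reactant end of the path and C2-C8 measuring 1.80 Å at the transition state. The forecast of 2.20 Å for C2-C8 is 0.40 Å longer than the calculated value.

Now I take the carbon-oxygen bond. Here I read C7-O3 measuring 1.44 Å at the reactant end of the path and C7-O3 measuring 2.16 Å at the transition state. The forecast of 2.10 Å for C7-O3 is 0.06 Å shorter than the calculated value and counts as a hit. The guess that C2-C8 would stretch further than C7-O3 does not hold.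

I want a scale for bonds and charges. Bond orders are Wiberg bond orders in the IAO basis and charges are IAO charges, at B3LYP-D3(BJ)/def2-SVP. How far has each bond come? The bond order of C2-C8 at the transition state, 0.58, is larger than that of C7-O3, 0.28. C2-C8 has made 38% of its change in bond order at the transition state, and C7-O3 has made 69% of its change in bond order. At the transition state, C7-O3 is further along than C2-C8. Along the path C7-O3 changes before C2-C8. Is there a break along the way? Along the path the bonds change in one stage.

I check the bonds that stay. The ring carbons carry a bond order of 1.27 for C2-C6 at the transition state, a bond order of 1.43 for C9-C7 and a bond order of 1.45 for C6-C9. The departing unit has a bond order of 1.50 for O3-C8.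

Charges next. The oxygen goes from O3 with a charge of -0.34 e at the reactant end of the path to O3 with a charge of -0.44 e at the transition state. Its carbon partner goes from C7 with a charge of 0.08 e at the reactant end of the path to C7 with a charge of 0.05 e at the transition state.

I put the two breaking bonds side by side. The two breaking bonds have made 53% of their change in bond order on average. The blind forecast that the transition state would be central holds: the saddle point is central.

One question remains: how high is the climb? Energies are given in electronic energy at ωB97M-V/def2-TZVP//B3LYP-D3(BJ)/def2-SVP in the gas phase, unless something else is named, and a barrier is counted from the reactant at its lowest located minimum. The balance of the step is a -2.4 kcal/mol reaction energy in electronic energy between the separate, relaxed molecules of the two sides at ωB97M-V/def2-TZVP//B3LYP-D3(BJ)/def2-SVP in the gas phase. For the climb itself, the calculation gives a 39.9 kcal/mol barrier in electronic energy above the reactant at its lowest located minimum at ωB97M-V/def2-TZVP//B3LYP-D3(BJ)/def2-SVP in the gas phase. The blind forecast of 31.0 kcal/mol for the barrier in electronic energy above the reactant at its lowest located minimum at ωB97M-V/def2-TZVP//B3LYP-D3(BJ)/def2-SVP in the gas phase lies 8.9 kcal/mol under the calculated value.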